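Let us put the two molecules on the board: `C=C[N:1]=[N+:7]=[N-:6]` and `CS(=O)(=O)/[CH:9]=[CH:8]/C`. On the azide, N1 carries the vinyl group, N7 stands in the middle of the nitrogen chain, and N6 is the bare terminal nitrogen. On the alkene, C9 carries the methylsulfonyl group and C8 carries the methyl group, and these two groups stand trans across the double bond. Each end of the azide has to find a carbon, and there are two ways to pair them. We can join N1 to C8 and N6 to C9, which gives `C=C[N:1]=[N+:7]=[N-:6].CS(=O)(=O)/[CH:9]=[CH:8]/C>>C=C[N:1]1[N:7]=[N:6][C@@H:9](S(C)(=O)=O)[C@@H:8]1C`. On this route N1-C8 forms, N6-C9 forms, and the methylsulfonyl-bearing carbon ends up at the terminal nitrogen. Or we join N1 to C9 and N6 to C8, which gives `C=C[N:1]=[N+:7]=[N-:6].CS(=O)(=O)/[CH:9]=[CH:8]/C>>C=C[N:1]1[N:7]=[N:6][C@@H:8](C)[C@@H:9]1S(C)(=O)=O`. Here N1-C9 and N6-C8 are the new bonds, and the methylsulfonyl-bearing carbon ends up at the substituted nitrogen. Both routes close a five-membered ring of three nitrogens and two carbons, with the vinyl group still on N1. We call them the methylsulfonyl-bearing carbon at terminal nitrogen path and the methylsulfonyl-bearing carbon at substituted nitrogen path.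

What would one expect from the structures alone? The forecaster reasoned that the azide would act as the electron donor toward the alkene. It expected N1 to be the strong donor end. It expected C8 to be the strong acceptor end because the methylsulfonyl group should polarise the double bond. The forecaster reasoned that these two ends should pair up in a bond from N1 to C8. It argued that the methylsulfonyl group beside the vinyl-bearing N1 would add a further penalty on the other path. The forecaster expected that the methylsulfonyl-bearing carbon at terminal nitrogen path would have the lower barrier.

Energies enter the discussion now, and unless something else is named, barriers are counted from the separated molecules and given in electronic energy, in the gas phase, at ωB97M-V/def2-TZVP//B3LYP-D3(BJ)/def2-SVP. Concerning the two barriers, the blind forecast that the methylsulfonyl-bearing carbon at terminal nitrogen path would have the lower barrier does not hold: the barrier in electronic energy above the separated molecules at ωB97M-V/def2-TZVP//B3LYP-D3(BJ)/def2-SVP in the gas phase on the methylsulfonyl-bearing carbon at substituted nitrogen path, 19.1 kcal/mol, and that on the methylsulfonyl-bearing carbon at terminal nitrogen path, 18.7 kcal/mol, are about the same.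

Let us look at the saddle points themselves. The bond orders are of Wiberg's kind, in the IAO basis and the charges are IAO charges, at B3LYP-D3(BJ)/def2-SVP. The transition state is early in both paths. We start with the forming bonds of the methylsulfonyl-bearing carbon at terminal nitrogen path: N1-C8 has made 34% of its change in bond order at the transition state of the methylsulfonyl-bearing carbon at terminal nitrogen path, and N6-C9 has made 32% of its change in bond order. At the transition state of the methylsulfonyl-bearing carbon at terminal nitrogen path, N1-C8 and N6-C9 are about equally far along. We turn to the other pairing, where N1-C9 has made 34% of its change in bond order at the transition state of the methylsulfonyl-bearing carbon at substituted nitrogen path, and N6-C8 has made 41% of its change in bond order.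

Now we ask how the two saddle points stand against each other in energy. The methylsulfonyl-bearing carbon at terminal nitrogen path and the methylsulfonyl-bearing carbon at substituted nitrogen path lie too close to name a winner. As a gap, the barrier in electronic energy above the separated molecules at ωB97M-V/def2-TZVP//B3LYP-D3(BJ)/def2-SVP in the gas phase of the methylsulfonyl-bearing carbon at terminal nitrogen path and that of the methylsulfonyl-bearing carbon at substituted nitrogen path lie 0.4 kcal/mol apart, which counts as about the same.

Next we go to the charges at the reacting atoms. The two paths are about the same in the charge on N1 and the charge on N6, all at the transition state. We turn to the two alkene carbons. On the terminal nitrogen pairing we find C9 with a charge of -0.40 e at the transition state of the methylsulfonyl-bearing carbon at terminal nitrogen path and C8 with a charge of -0.05 e. On the substituted nitrogen pairing we find C9 with a charge of -0.35 e at the transition state of the methylsulfonyl-bearing carbon at substituted nitrogen path and C8 with a charge of -0.11 e.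

Past the saddle points lie the two rings, `C=CN1N=N[C@@H](S(C)(=O)=O)[C@@H]1C` and `C=CN1N=N[C@@H](C)[C@@H]1S(C)(=O)=O`. For these two products, the reaction energy in electronic energy between the separate, relaxed molecules of the two sides at ωB97M-V/def2-TZVP//B3LYP-D3(BJ)/def2-SVP in the gas phase on the methylsulfonyl-bearing carbon at substituted nitrogen path, -31.6 kcal/mol, is higher than that on the methylsulfonyl-bearing carbon at terminal nitrogen path, -33.2 kcal/mol. Finally we return to the barriers, and the barrier in electronic energy above the separated molecules at B3LYP-D3(BJ)/def2-SVP in the gas phase on the methylsulfonyl-bearing carbon at substituted nitrogen path, 10.7 kcal/mol, and that on the methylsulfonyl-bearing carbon at terminal nitrogen path, 11.6 kcal/mol, are about the same.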